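Look at the reactant, `O=C1C[N:3]2[CH2:5][CH2:8][C@@H:7]12`, and read it atom by atom. Two four-membered rings share the bond N3-C7. One ring holds the carbonyl carbon and a methylene group; the other holds the two methylene carbons C5 and C8. C7 is bonded to N3, to C8 and to the carbonyl carbon. N3 is bonded to C7, to C5 and to the methylene group of the ketone ring. C5 and C8 carry nothing but hydrogen.

What has to happen? In the labelled form the step is `O=C1C[N:3]2[CH2:5][CH2:8][C@@H:7]12>>[CH2:5]=[CH2:8].O=C1C[N:3]=[CH:7]1`. C8-C7 breaks and N3-C5 breaks. C5-C8 rises to a double bond, and N3-C7 rises to a double bond. The two-carbon unit leaves as `C=C`, and what remains is `O=C1C=NC1`. The reacting atoms form a ring of four atoms at the transition state.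

What would you expect from the drawing alone? The forecaster reasoned that a synchronous opening of such a ring would be electronically unfavourable, so one bond should stretch while the other waits. It reasoned that a centre at C7 would be stabilised from both sides, by the nitrogen lone pair and by the carbonyl group. The forecaster judged that cutting at nitrogen would leave a worse pair of ends, so it expected the carbon-carbon bond to go before the nitrogen-carbon bond. The forecaster pictured a path in two stages through one transition state, and it expected that transition state to be central. The forecaster thought that the two fused small rings, the stabilised centre at C7 and the conjugated imine product should bring the barrier well under that of a plain carbocyclic four-ring.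

Now walk along the path with me. Two conventions come first. For the energies, what follows is electronic energy at B3LYP-D3(BJ)/def2-SVP in the gas phase wherever nothing else is named, with each barrier counted from the minimum at the reactant end of the path. For the bonds, by bond order is meant the Wiberg bond order in the IAO basis, by charge the IAO charge.

Keep your eye on the two bonds that hold the two-carbon unit to the rest of the molecule. Near the reactant end, at 7% of the stretch of the path in which the bonds change the electronic energy at B3LYP-D3(BJ)/def2-SVP in the gas phase is 29.1 kcal/mol above the minimum at the reactant end of the path, with C8-C7 at 1.65 Å (bond order 0.94), N3-C5 at 1.74 Å (0.91).

Where is the top? In the calculation, the transition state comes at 69% of the stretch of the path in which the bonds change. The climb to it comes out as an 84.0 kcal/mol barrier in electronic energy above the minimum at the reactant end of the path at B3LYP-D3(BJ)/def2-SVP in the gas phase. A single-point energy on the same geometries yields an 85.2 kcal/mol barrier in electronic energy above the minimum at the reactant end of the path at ωB97M-V/def2-TZVP//B3LYP-D3(BJ)/def2-SVP in the gas phase. On the height, the blind forecast of 38.0 kcal/mol for the barrier in electronic energy above the minimum at the reactant end of the path at B3LYP-D3(BJ)/def2-SVP in the gas phase was 46.0 kcal/mol too low. As to where the top lies, the blind forecast that the transition state would be central does not hold: judged by how far the bond changes have come, the transition state is late.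

Which of the two bonds lets go ahead of the other? Look at each one's midpoint. For the carbon-carbon bond, C8-C7 reaches half of its change at 63% of the stretch of the path in which the bonds change. For the bond to nitrogen, N3-C5 reaches half of its change at 57% of that stretch. The blind forecast that C8-C7 would change before N3-C5 along the path has the numbers leaning against it: they put N3-C5 ahead, though not by enough on every measure for a firm call. Concerning the form of the path, the forecast that the path would run in two stages does not hold: along the path the bonds change in one stage.

Now look at the same two contacts once more, close to the product end of the stretch. There, at 95% of the stretch of the path in which the bonds change the electronic energy at B3LYP-D3(BJ)/def2-SVP in the gas phase is 69.2 kcal/mol above the minimum at the reactant end of the path, with C8-C7 at 2.15 Å (bond order 0.09), N3-C5 at 2.21 Å (0.03).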